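Start with what sits on the reacting atoms in `CCC[CH2:7][OH:8].Fc1cc(F)cc([CH:6]=[O:5])c1>>CCC[CH:7]=[O:8].Fc1cc(F)cc([CH2:6][OH:5])c1`. C7 carries a propyl chain, the hydroxyl group O8-H8 and the hydrogen H7. C6 is an aldehyde carbon, double-bonded to O5 and attached to a benzene ring with two fluorine atoms. Which bonds must change? Reading from left to right, H7-C7 and O8-H8 break, H7-C6 and H8-O5 form, C7-O8 rises to a double bond, and C6-O5 drops to a single bond. The step drawn here, read from left to right, is an uncatalysed transfer of two hydrogens from an alcohol to a carbonyl group.

What can you work out from the drawing alone? The forecaster reasoned that no metal or base was there to organise the two hydrogens. It argued that H7 would have to pass through a geometry shared between two carbons. The forecaster reasoned that the fluorine atoms would make the carbonyl somewhat more electrophilic, but that this would not compensate for the missing assistance. And the energy of the whole step? The forecaster reasoned that conjugation with the ring would stabilise the aryl aldehyde more than the ring would stabilise the benzylic alcohol. The fluorine atoms were thought to trim that cost somewhat. It concluded that consuming that aldehyde would cost energy, and that the step would be uphill.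

To put a number on any of this, you need a convention. The setting, unless another is named: electronic energy, ωB97M-V/def2-TZVP//B3LYP-D3(BJ)/def2-SVP, the gas phase, with a barrier measured from the separated molecules. How high is the barrier? The calculation gives a 28.4 kcal/mol barrier at ωB97M-V/def2-TZVP//B3LYP-D3(BJ)/def2-SVP in the gas phase, in electronic energy, above the separated molecules. The blind forecast of 35.0 kcal/mol for the barrier in electronic energy above the separated molecules at ωB97M-V/def2-TZVP//B3LYP-D3(BJ)/def2-SVP in the gas phase proved 6.6 kcal/mol too high.

Does that figure depend on the method? Keeping the structures of the saddle point and of the minima on both sides as B3LYP-D3(BJ)/def2-SVP gave them, the barrier in electronic energy above the separated molecules in the gas phase is 20.9 kcal/mol at B3LYP-D3(BJ)/def2-SVP, 18.2 kcal/mol at PBE0-D3(BJ)/def2-SVP, 21.3 kcal/mol at PBE0-D3(BJ)/def2-TZVP, 23.9 kcal/mol at ωB97X-D/def2-SVP and 28.4 kcal/mol at ωB97M-V/def2-TZVP. Now take the shifts in turn, each against the method that made the geometries. Set against B3LYP-D3(BJ)/def2-SVP, PBE0-D3(BJ)/def2-SVP//B3LYP-D3(BJ)/def2-SVP lowers the barrier, counted from the separated molecules, by 2.7 kcal/mol; both barriers are in electronic energy in the gas phase. Next in line, set against B3LYP-D3(BJ)/def2-SVP, PBE0-D3(BJ)/def2-TZVP//B3LYP-D3(BJ)/def2-SVP moves the barrier, counted from the separated molecules, by 0.4 kcal/mol: the two values count as about the same; both barriers are in electronic energy in the gas phase. Then, set against B3LYP-D3(BJ)/def2-SVP, ωB97X-D/def2-SVP//B3LYP-D3(BJ)/def2-SVP raises the barrier, counted from the separated molecules, by 3.0 kcal/mol; both barriers are in electronic energy in the gas phase.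

And what does a continuum around the molecules do to the barrier? Going from the gas phase to a conductor-like polarizable continuum model of acetonitrile at B3LYP-D3(BJ)/def2-SVP, in electronic energy, raises the barrier, counted from the separated molecules, by 1.5 kcal/mol. With the other model of that solvent, going from the gas phase to the SMD (solvation model based on density) continuum model of acetonitrile at B3LYP-D3(BJ)/def2-SVP, in electronic energy, moves the barrier, counted from the separated molecules, by 0.6 kcal/mol: the two values count as about the same. Then comes the second solvent, where going from the gas phase to a conductor-like polarizable continuum model of toluene at B3LYP-D3(BJ)/def2-SVP, in electronic energy, moves the barrier, counted from the separated molecules, by 0.9 kcal/mol: the two values count as about the same. With its other model, going from the gas phase to the SMD (solvation model based on density) continuum model of toluene at B3LYP-D3(BJ)/def2-SVP, in electronic energy, moves the barrier, counted from the separated molecules, by 0.6 kcal/mol: the two values count as about the same.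

Where does the step lead? The step comes to a reaction energy of 0.3 kcal/mol at ωB97M-V/def2-TZVP//B3LYP-D3(BJ)/def2-SVP in the gas phase, in electronic energy, between the separate, relaxed molecules of the two sides. The blind forecast of 4.0 kcal/mol for the reaction energy in electronic energy between the separate, relaxed molecules of the two sides at ωB97M-V/def2-TZVP//B3LYP-D3(BJ)/def2-SVP in the gas phase proved 3.7 kcal/mol too high. The path itself has a reaction energy of -0.8 kcal/mol at ωB97M-V/def2-TZVP//B3LYP-D3(BJ)/def2-SVP in the gas phase, in electronic energy, between the minima at the two ends of the path. Beside it stands a reaction energy of 2.0 kcal/mol at B3LYP-D3(BJ)/def2-SVP in the gas phase, in electronic energy, between the minima at the two ends of the path.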